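Which bonds have to be made and which broken in `C[CH:4]=O.C=N[CH:7]=[CH2:2]>>C=N[CH:7]([C:4](C)=O)[CH3:2]`? A class here gathers steps in which the same bonds change; in this step a carbon-carbon bond forms, a carbon-hydrogen bond forms, a carbon-hydrogen bond breaks and a carbon-carbon double bond becomes a single bond; its fellow members are steps that start from two molecules, from a public data set, recomputed here. For the class it counts which bonds change and which of them share an atom, nothing else in the molecules; no member has more than 10 non-hydrogen atoms.

Go through the labels with me and you find C4-C7 and H4-C2 as the two new bonds and C4-H4 as the bond that breaks, while C7-C2 drops to a single bond. What are the two molecules? On one side you have acetaldehyde, `C[CH:4]=O`: its carbonyl carbon C4 carries a methyl group, a doubly bonded oxygen and the hydrogen H4. Its partner is `[CH2:2]=[CH:7]N=C`, an open chain of four heavy atoms in which a methylene carbon is doubly bonded to nitrogen, and that nitrogen is singly bonded to C7. And C7? It carries one hydrogen and is doubly bonded to C2, a methylene end. Notice how the changes share their atoms: each of C4, H4, C2 and C7 stands in two of the four changing bonds. At the saddle point these reacting atoms form a ring of four atoms. What is new in the product, `C=N[CH:7]([CH3:2])[C:4](C)=O`? C7 now bears the nitrogen, its hydrogen, C2 and C4; C2 has become a methyl group that includes the former H4; and C4 is the carbonyl carbon of an acetyl group.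

Counted from the separated molecules: electronic energies, gas phase, geometries from B3LYP-D3(BJ)/def2-SVP throughout. This step's barrier is 59.4 kcal/mol at B3LYP/def2-SVP and 53.3 kcal/mol at B3LYP-D3(BJ)/def2-SVP: it moves by -6.1 kcal/mol. Eight of ten of the 86 steps of its class computed alike show a move between -7.4 kcal/mol and -4.2 kcal/mol, with a median of -5.7 kcal/mol: this step lies inside that span. With the median of the class added, the barrier at B3LYP/def2-SVP met the one at B3LYP-D3(BJ)/def2-SVP within 1.7 kcal/mol in eight of ten or more of the counted steps; the same sum and allowance serve for a next step computed alike. On this step itself the barrier at B3LYP/def2-SVP lies 6.1 kcal/mol from the one at B3LYP-D3(BJ)/def2-SVP; the median added brings it to 53.7 kcal/mol, 0.4 kcal/mol away: within the allowance. This step belongs to the 86 steps counted.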